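In `[CH3:9][CH2:5][Se@:4](=[O:2])c1ccc(C(C)=O)cc1`, the selenium atom Se4 carries three groups: a doubly bonded oxygen, O2, an ethyl group and a benzene ring. Se4 is drawn as a stereocentre. The ethyl group is joined to Se4 through its methylene carbon, C5. Its other carbon, C9, is a methyl end with three hydrogens, and H9 is one of these. The six-membered benzene ring holds an acetyl group para to Se4. Neither the acetyl group nor the ring carries a label on the reacting side of the drawing, and both pass into the product with their connections as drawn.

The whole step reads `CC(=O)c1ccc([Se@:4]([CH2:5][CH3:9])=[O:2])cc1>>[CH2:9]=[CH2:5].CC(=O)c1ccc([Se:4][OH:2])cc1`.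

The step drawn here, read from left to right, is a selenoxide syn elimination.

One molecule goes in and two come out. In the reactant, O2 is bonded to Se4, Se4 to C5, C5 to C9, and C9 to H9, so the oxygen and the hydrogen that it receives belong to one chain of five atoms. H9 passes from carbon to oxygen: the H9-C9 bond breaks and the H9-O2 bond forms. In the same step the C5-Se4 bond breaks, which takes the whole two-carbon unit off selenium. The C9-C5 bond rises to a double bond, and the Se4-O2 bond drops to a single bond. The two carbons leave as ethylene, `[CH2:9]=[CH2:5]`, each bearing two hydrogens. The selenium part leaves as `CC(=O)c1ccc([Se:4][OH:2])cc1`, where Se4 bears the ring and O2, O2 bears the former H9, and the stereocentre mark on selenium is gone.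

B3LYP-D3(BJ)/def2-SVP, gas phase, for energies, geometries and harmonic frequencies alike; in this class one molecule passes through the saddle point, and both barriers count from the reactant at its lowest located minimum.

Vibrations keep half a quantum each even at absolute zero: the zero-point energy; its change on the way to the saddle point goes into the barrier.

The barrier goes from 18.6 kcal/mol in electronic energy to 15.2 kcal/mol with zero-point energy: by -3.4 kcal/mol.

69 reactions of the class are counted: their median correction is -3.6 kcal/mol, and four of five run from -3.9 kcal/mol to -3.3 kcal/mol.

For a further reaction of the class: its electronic barrier less 3.6 kcal/mol, margin 0.3 kcal/mol: enough in at least four of five counted reactions.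

18.6 kcal/mol less 3.6 kcal/mol leaves 15.0 kcal/mol; computed: 15.2 kcal/mol; the gap, 0.2 kcal/mol, lies inside the margin. With the geometries unchanged, a better level, ωB97M-V/def2-TZVP, gives this step an electronic barrier of 26.4 kcal/mol.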